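`O=[C:9]1[O:8][CH2:1][CH:5]=[CH:6][C@H:4]1c1ccccn1`

A: Two bonds have to break, C4-C9 and C1-O8. Both lie in the six-membered ring of `O=[C:9]1[O:8][CH2:1][CH:5]=[CH:6][C@H:4]1c1ccccn1`, where C4 carries the pyridyl group and C9 carries the carbonyl oxygen.

B: And the bonds that stay?

A: C4-C6 rises to a double bond. C5-C1 rises to a double bond as well, and C6-C5 drops to a single bond. O8-C9 rises to a double bond, and that unit leaves as carbon dioxide, `O=C=O`. The open chain that remains is the diene `C=C/C=C/c1ccccn1`.

B: Then let us name the step.

A: As drawn, from left to right, this step is a retro-hetero-Diels-Alder loss of carbon dioxide from a 3,6-dihydro-2-pyranone to a diene.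

B: Where does the saddle point come from?

A: The saddle point and the minima on both sides were optimised at B3LYP-D3(BJ)/def2-SVP. Every other level here is a single point on those geometries.

B: Two questions, then. How high is the barrier, and what separates the two sides? And what becomes of both numbers from one level to the next?

A: Start with the energy convention. Unless something else is named, an energy here is an electronic energy at B3LYP-D3(BJ)/def2-SVP in the gas phase, and a barrier is counted from the reactant at its lowest located minimum. For this step the calculation finds a barrier in electronic energy above the reactant at its lowest located minimum at B3LYP-D3(BJ)/def2-SVP in the gas phase that comes to 36.6 kcal/mol. Between the two sides it gives a -4.7 kcal/mol reaction energy in electronic energy between the separate, relaxed molecules of the two sides at B3LYP-D3(BJ)/def2-SVP in the gas phase.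

B: Which level comes next, and what do those geometries give there?

A: On those geometries the step has a barrier in electronic energy above the reactant at its lowest located minimum at M06-2X/def2-TZVP//B3LYP-D3(BJ)/def2-SVP in the gas phase that comes to 43.5 kcal/mol. For the two sides, it has a -4.2 kcal/mol reaction energy in electronic energy between the separate, relaxed molecules of the two sides at M06-2X/def2-TZVP//B3LYP-D3(BJ)/def2-SVP in the gas phase. Set against B3LYP-D3(BJ)/def2-SVP, M06-2X/def2-TZVP//B3LYP-D3(BJ)/def2-SVP raises the barrier, counted from the reactant at its lowest located minimum, by 6.9 kcal/mol, both in electronic energy in the gas phase.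

B: And the level after that?

A: Here the step shows a barrier in electronic energy above the reactant at its lowest located minimum at PBE0-D3(BJ)/def2-TZVP//B3LYP-D3(BJ)/def2-SVP in the gas phase that comes to 39.9 kcal/mol. Its two sides are set apart by a -2.8 kcal/mol reaction energy in electronic energy between the separate, relaxed molecules of the two sides at PBE0-D3(BJ)/def2-TZVP//B3LYP-D3(BJ)/def2-SVP in the gas phase. Set against B3LYP-D3(BJ)/def2-SVP, PBE0-D3(BJ)/def2-TZVP//B3LYP-D3(BJ)/def2-SVP raises the barrier, counted from the reactant at its lowest located minimum, by 3.2 kcal/mol, both in electronic energy in the gas phase.

B: That leaves one level. What are its two numbers, and what is the shift?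

A: On the same geometries the step carries a barrier in electronic energy above the reactant at its lowest located minimum at ωB97M-V/def2-TZVP//B3LYP-D3(BJ)/def2-SVP in the gas phase that comes to 42.8 kcal/mol. The two sides come out with a -2.9 kcal/mol reaction energy in electronic energy between the separate, relaxed molecules of the two sides at ωB97M-V/def2-TZVP//B3LYP-D3(BJ)/def2-SVP in the gas phase. Set against B3LYP-D3(BJ)/def2-SVP, ωB97M-V/def2-TZVP//B3LYP-D3(BJ)/def2-SVP raises the barrier, counted from the reactant at its lowest located minimum, by 6.2 kcal/mol, both in electronic energy in the gas phase.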